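Look at the two molecules before anything else. The first, `Br[C:7]#[N+:8][O-:6]`, is a chain of three reacting atoms: C7 bears the bromine, N8 sits in the middle with a formal positive charge, and O6 at the other end has a formal negative charge. The second, `CO[C:9]1=[CH:3]CCC1=O`, is a five-membered carbon ring with a double bond between C9 and C3. C9 bears the methoxy group and is joined to the carbonyl carbon. C3 bears one hydrogen. What must happen to reach `CO[C@:9]12C(=O)CC[C@H:3]1[O:6][N:8]=[C:7]2Br`? The C7-C9 bond forms and the O6-C3 bond forms. The reacting atoms form a ring of five atoms at the transition state.

How high is the climb? The forecaster reasoned that the methoxy group and the neighbouring carbonyl group polarise the alkene in opposite senses. It reasoned that the polarity of the three-atom chain would suit this pairing of ends, and that the bromine should help at C7. It expected the fully substituted carbon next to a ketone to add somewhat to the cost. For the reaction energy, the forecaster argued that two pi bonds are traded for two sigma bonds, and that the lost conjugation and the fused bicycle should offset a part of the release.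

Now the convention: the level is ωB97M-V/def2-TZVP//B3LYP-D3(BJ)/def2-SVP in the gas phase and the energies are given in electronic energy, unless something else is named; a barrier is counted from the separated molecules. The calculation finds a barrier in electronic energy above the separated molecules at ωB97M-V/def2-TZVP//B3LYP-D3(BJ)/def2-SVP in the gas phase that comes to 12.0 kcal/mol. On the height of the saddle point: the blind forecast of 15.0 kcal/mol for the barrier in electronic energy above the separated molecules at ωB97M-V/def2-TZVP//B3LYP-D3(BJ)/def2-SVP in the gas phase was 3.0 kcal/mol too high. The product side comes out with a reaction energy of -48.3 kcal/mol in electronic energy between the separate, relaxed molecules of the two sides at ωB97M-V/def2-TZVP//B3LYP-D3(BJ)/def2-SVP in the gas phase. The blind forecast of -41.0 kcal/mol for the reaction energy in electronic energy between the separate, relaxed molecules of the two sides at ωB97M-V/def2-TZVP//B3LYP-D3(BJ)/def2-SVP in the gas phase was 7.3 kcal/mol too high.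

Is that barrier the only number you can quote for this saddle point? Let us change the level and leave the geometries alone: keeping the structures of the saddle point and of the minima on both sides as B3LYP-D3(BJ)/def2-SVP gave them, the barrier in electronic energy above the separated molecules in the gas phase is 7.0 kcal/mol at B3LYP-D3(BJ)/def2-SVP, 9.5 kcal/mol at B3LYP-D3(BJ)/def2-TZVP, 10.6 kcal/mol at M06-2X/6-31G(d), 12.4 kcal/mol at ωB97X-D/def2-SVP and 12.0 kcal/mol at ωB97M-V/def2-TZVP. Against the geometry's own level you can read each shift in turn. With the other basis set, going from B3LYP-D3(BJ)/def2-SVP to B3LYP-D3(BJ)/def2-TZVP//B3LYP-D3(BJ)/def2-SVP, in electronic energy in the gas phase, raises the barrier, counted from the separated molecules, by 2.5 kcal/mol. With another functional, going from B3LYP-D3(BJ)/def2-SVP to M06-2X/6-31G(d)//B3LYP-D3(BJ)/def2-SVP, in electronic energy in the gas phase, raises the barrier, counted from the separated molecules, by 3.6 kcal/mol. And finally, going from B3LYP-D3(BJ)/def2-SVP to ωB97X-D/def2-SVP//B3LYP-D3(BJ)/def2-SVP, in electronic energy in the gas phase, raises the barrier, counted from the separated molecules, by 5.4 kcal/mol.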